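Start with the furan `CS[c:2]1o[cH:8][cH:9][cH:4]1`. Its methylthio group sits on C2, a ring carbon bonded directly to the ring oxygen. C8 stands on the other side of that oxygen and carries a plain hydrogen, and C9 and C4 complete the ring between C8 and C2. The partner is the aldehyde `c1cc(C[CH:3]=[O:6])co1`: C3 is the carbonyl carbon, O6 the carbonyl oxygen, and a methylene group ties C3 to a second furan ring that stays out of the bond changes as drawn. The group that varies therefore stands right on a reacting atom.

The whole step, drawn for this member, is `CS[c:2]1o[cH:8][cH:9][cH:4]1.c1cc(C[CH:3]=[O:6])co1>>CS[C@@:2]12O[C@@H:8]([CH:9]=[CH:4]1)[C@@H:3](Cc1ccoc1)[O:6]2`. Two bonds form, C8-C3 and C2-O6, and the reacting atoms close a ring of six atoms: C2, C4, C9, C8, C3 and O6. In the product as drawn, C9-C4 rises to a double bond, C8-C9 drops to a single bond, C4-C2 drops to a single bond and C3-O6 drops to a single bond. The ring oxygen now bridges C2 and C8, and C2 holds two oxygens and the group that varies.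

The other three members change that one group and keep the aldehyde: the ethyl member starts from `CC[c:2]1[cH:4][cH:9][cH:8]o1`, the bromo member from `Br[c:2]1[cH:4][cH:9][cH:8]o1` and the methoxy member from `CO[c:2]1[cH:4][cH:9][cH:8]o1`. Sorted by the atom that touches C2, they come in three kinds. The methylthio and the methoxy group reach C2 through a sulfur or an oxygen that carries a methyl group, the ethyl group reaches it through a carbon, and the bromo group is a single atom on C2.

The forecaster expected the furan to be the electron-rich partner and the carbonyl the electron-poor one. It reasoned that a group pushing density into the furan should bring the barrier down and that a group pulling density away should push it up. The forecaster argued that the methoxy group would be the strongest donor and should give the lowest barrier. The methylthio group was thought to be a good donor but somewhat weaker into the ring than oxygen, and it should come second. The ethyl group should be a weak donor and should come third. The bromo group was expected to deplete the furan and should give the highest barrier of the set.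

Turning to the calculation, the setting, unless another is named: electronic energy, ωB97M-V/def2-TZVP//B3LYP-D3(BJ)/def2-SVP, the gas phase, with a barrier measured from the separated molecules. The blind forecast that the barriers would rise in the order the methoxy member, the methylthio member, the ethyl member and the bromo member holds: in rising order of the barrier in electronic energy above the separated molecules at ωB97M-V/def2-TZVP//B3LYP-D3(BJ)/def2-SVP in the gas phase: the methoxy member, 13.8 kcal/mol; the methylthio member, 19.4 kcal/mol; the ethyl member, 20.5 kcal/mol; the bromo member, 23.3 kcal/mol. Across the series the calculation spans a range of 9.5 kcal/mol between the lowest and the highest value of the barrier in electronic energy above the separated molecules at ωB97M-V/def2-TZVP//B3LYP-D3(BJ)/def2-SVP in the gas phase in the series.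

The next thing to look at is the whole step, starting materials against product. In the calculation, in rising order of the reaction energy in electronic energy between the separate, relaxed molecules of the two sides at ωB97M-V/def2-TZVP//B3LYP-D3(BJ)/def2-SVP in the gas phase: the methoxy member, -7.0 kcal/mol; the ethyl member, -1.6 kcal/mol, and the bromo member, -1.2 kcal/mol, about the same; the methylthio member, 0.2 kcal/mol. Does the reaction energy go along with the barrier here? Among the four members, in three of the five pairs that differ in both, the lower barrier in electronic energy above the separated molecules at ωB97M-V/def2-TZVP//B3LYP-D3(BJ)/def2-SVP in the gas phase goes with the lower reaction energy between the separate, relaxed molecules of the two sides, in the other two with the higher: the two do not go one way together; in one further pair the barrier differs though the reaction energy does not. The next stop is the transition state itself.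

For that stretch, the bond orders are of Wiberg's kind, in the IAO basis and the charges are IAO charges, at B3LYP-D3(BJ)/def2-SVP. Where on the path does it sit? The transition state is central in all four members. How evenly do the two new bonds come on? In the optimised structures, in rising order of the synchronicity at the transition state: the methoxy member, 0.60, and the methylthio member, 0.64, about the same; the bromo member, 0.73, and the ethyl member, 0.75, about the same. Taking the members in turn, C8-C3 is further along than C2-O6 at the transition state of the methylthio member, and at the transition state of the ethyl member, C8-C3 is further along than C2-O6. At the transition state of the bromo member, C8-C3 is further along than C2-O6, and at the transition state of the methoxy member, C2-O6 is less advanced than C8-C3.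

Now the charge on C2, the atom that carries the varied group. Across the four members, in rising order of the charge on C2 at the transition state: the methylthio member, 0.18 e; the bromo member, 0.22 e; the ethyl member, 0.33 e; the methoxy member, 0.49 e. Does the charge on C2 go along with the barrier? Among the four members, in four of the six pairs that differ in both, the lower barrier in electronic energy above the separated molecules at ωB97M-V/def2-TZVP//B3LYP-D3(BJ)/def2-SVP in the gas phase goes with the more positive charge on C2 at the transition state, in the other two with the less positive: the two do not go one way together. That leaves the new carbon-oxygen bond, C2-O6, which ties the aldehyde oxygen to the carbon with the varied group.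

In the computed geometries, in rising order of the length of C2-O6 at the transition state: the bromo member, 2.03 Å, and the ethyl member, 2.03 Å, about the same; the methylthio member, 2.09 Å; the methoxy member, 2.15 Å. Does the C2-O6 distance go along with the barrier? Among the four members, in every pair that differs in both, the lower barrier in electronic energy above the separated molecules at ωB97M-V/def2-TZVP//B3LYP-D3(BJ)/def2-SVP in the gas phase goes with the longer C2-O6 distance at the transition state; in one further pair the barrier differs though that distance does not.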